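What is the barrier of the step `C[S:3]C(F)(F)F.O=[N+]([O-])c1cccc([C:9](=[O:7])[O:2][OH:6])c1>>C[S@@:3](C(F)(F)F)=[O:6].O=[N+]([O-])c1cccc([C:9]([OH:7])=[O:2])c1`, and on what does the quoted number depend?

S3-O6 and H6-O7 have to form, while O6-H6 and O6-O2 have to break. In the same step, C9-O7 drops to a single bond and O2-C9 rises to a double bond. As drawn, from left to right, this step is an oxidation of a sulfide or thiophene at sulfur by a peracid.

On the left of the arrow, sulfur S3 carries a methyl group and a trifluoromethyl group. The second molecule has a benzene ring with a nitro group meta to the peracid group. In that group, C9 is double-bonded to O7 and single-bonded to O2, O2 is bonded to O6, and O6 carries H6. On the right, O6 sits on S3, and the former H6 sits on O7.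

Two molecules meet at this one saddle point, and the climb to it has two possible starting points: the separated molecules and the complex that they form. Which of these does a quoted barrier start from? How far apart do they lie? What becomes of the number when the same structures are taken to other levels?

For all that comes next, the level is ωB97M-V/def2-TZVP//B3LYP-D3(BJ)/def2-SVP in the gas phase and the energies are given in electronic energy, unless something else is named; a barrier is counted from the separated molecules. The step then carries a 19.9 kcal/mol barrier in electronic energy above the separated molecules at ωB97M-V/def2-TZVP//B3LYP-D3(BJ)/def2-SVP in the gas phase. The same saddle point has, in the calculation, a 24.6 kcal/mol barrier in electronic energy above the complex of the two partners at ωB97M-V/def2-TZVP//B3LYP-D3(BJ)/def2-SVP in the gas phase. The structure at the top is the same in both statements, and the zero is what has moved.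

Turning to the level on which the geometries were made, counted from the complex of the two partners the barrier in electronic energy at B3LYP-D3(BJ)/def2-SVP in the gas phase is 7.9 kcal/mol higher than counted from the separated molecules. Keep basis-set superposition in mind: with a double-zeta basis, partners that sit close use each other's basis functions, so the complex and the saddle point both come out a few kcal/mol too low relative to the separated molecules.

The level of theory is the next thing to vary. The structures stay as they are, and the method that assigns their energies changes. What does each level give?

Keeping the structures of the saddle point and of the minima on both sides as B3LYP-D3(BJ)/def2-SVP gave them, the barrier in electronic energy above the separated molecules in the gas phase is 9.9 kcal/mol at B3LYP-D3(BJ)/def2-SVP, 12.7 kcal/mol at B3LYP/6-31G(d), 22.8 kcal/mol at M06-2X/6-31G(d), 13.1 kcal/mol at PBE0-D3(BJ)/def2-TZVP and 19.9 kcal/mol at ωB97M-V/def2-TZVP.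

Each of these numbers stands at its own distance from the geometry's level, and that distance can be stated directly. Going from B3LYP-D3(BJ)/def2-SVP to B3LYP/6-31G(d)//B3LYP-D3(BJ)/def2-SVP, in electronic energy in the gas phase, raises the barrier, counted from the separated molecules, by 2.8 kcal/mol. Next, going from B3LYP-D3(BJ)/def2-SVP to M06-2X/6-31G(d)//B3LYP-D3(BJ)/def2-SVP, in electronic energy in the gas phase, raises the barrier, counted from the separated molecules, by 12.9 kcal/mol. Likewise, going from B3LYP-D3(BJ)/def2-SVP to PBE0-D3(BJ)/def2-TZVP//B3LYP-D3(BJ)/def2-SVP, in electronic energy in the gas phase, raises the barrier, counted from the separated molecules, by 3.2 kcal/mol.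

Where does the step lead? The path ends at the minimum on the product side.

The step has a reaction energy in electronic energy between the minima at the two ends of the path at ωB97M-V/def2-TZVP//B3LYP-D3(BJ)/def2-SVP in the gas phase that comes to -47.1 kcal/mol. The path shows a reaction energy in electronic energy between the minima at the two ends of the path at B3LYP-D3(BJ)/def2-SVP in the gas phase that comes to -37.2 kcal/mol.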